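Start with the drawing, and read off which groups sit on the atoms that react: `[CH2:7]=[N+:4]=[N-:1].COC[C:5](C(=O)OC)=[CH2:6]>>COC[C@:5]1(C(=O)OC)[N:1]=[N:4][CH2:7][CH2:6]1`. The step drawn here, read from left to right, is a 1,3-dipolar cycloaddition of a diazo compound to an alkene.

What do you see on the left? One molecule is diazomethane, `[CH2:7]=[N+:4]=[N-:1]`. Its carbon, C7, carries two hydrogens and nothing else, so this end bears no substituent at all. C7 is joined to N4, the central nitrogen with the formal plus charge, and N4 is joined to N1, the terminal nitrogen with the formal minus charge.

And the alkene, `[CH2:6]=[C:5](COC)C(=O)OC`? Its double bond runs between C5 and C6, and you can see at once that its two ends differ. C6 is a bare methylene end with two hydrogens. C5 carries no hydrogen; it holds two groups. One is a methyl ester group, bound to C5 through its carbonyl carbon. The other is a methoxymethyl group, bound to C5 through its methylene carbon. So the carbonyl carbon sits right next to C5, and the ether oxygen stands two bonds away from C5.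

Which atoms meet? Read the labels across the arrow. C7 ends up bonded to C6, and N1 ends up bonded to C5. So two bonds form: C7-C6 and N1-C5. Nothing breaks as drawn. C7-N4 drops to a single bond, and C6-C5 drops to a single bond. The formal charges on N4 and N1 are gone on the right.

What do you have on the right, then? A ring of five atoms: C5, N1, N4, C7 and C6 in that order, with the two nitrogens doubly bonded to one another as drawn. C7 and C6 are now ring methylene groups, side by side. C5 is the one ring atom that bears substituents: the ester group and the methoxymethyl group both stay on it, and with N1 and C6 it has four different neighbours, drawn in one definite configuration. N1 is thus bonded to the carbon that carries both groups, and N4 to the unsubstituted C7.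

At the saddle point, C7, C6, C5, N1 and N4 form a ring of five atoms.

At B3LYP-D3(BJ)/def2-SVP in the gas phase: electronic energies, counted from the complex of the two partners; a bond's progress is the share made of its change in Wiberg bond order between the path's two ends. This step's barrier is 11.3 kcal/mol and its reaction energy -26.7 kcal/mol. At the saddle point C7-C6 measures 2.15 Å (bond order 0.39) and N1-C5 measures 2.50 Å (bond order 0.18). There the two forming bonds have come 29% of their way on the mean; in its class, 657 steps computed alike, the median is 34% and eight of ten lie between 27% and 39%: this step lies inside that span. Up to a reaction energy of -23.3 kcal/mol, their median, these steps make up the more downhill half, with saddle points at a median of 32%; the other half at 37%: in this class the bonds have come less far at the saddle points of the more downhill steps; this step is of the more downhill half. Over 87 classes computed alike the classes' saddle points lie at a median of 27% in the most downhill third of the classes, by their median reaction energies (-107.9 kcal/mol to -31.5 kcal/mol), of 39% in the middle third and of 51% in the third at the uphill end (-9.5 kcal/mol to +39.7 kcal/mol); this step's class, at -23.3 kcal/mol, stands in the middle third; for related steps textbooks know this direction, the more downhill the earlier the saddle point, as the Hammond postulate. In this step's class the bonds have come within 7 points of the class's median in eight of ten or more of the steps: so much to allow for on a next step of the class; less far the more downhill that next step is. For steps of this kind the more reliable ωB97M-V/def2-TZVP puts the reaction energy about 8 kcal/mol lower than B3LYP-D3(BJ)/def2-SVP does, which would make it about -35 kcal/mol for this step. At ωB97M-V/def2-TZVP the median reaction energy for this step's class would be about -31 kcal/mol in place of -23.3 kcal/mol.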